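A: Start with what is drawn. The reactant is `N[C:8](N)([N:3]=O)[CH2:1][CH3:7]`. C8 carries two amino groups, the nitroso nitrogen N3 and the methylene carbon C1. C1 in turn bears the methyl carbon C7.

B: And the products?

A: They are `N[C:8](N)=[CH2:1]` and `O=[N:3][CH3:7]`. The methyl carbon ends up on the nitroso nitrogen. C7-N3 forms, C1-C7 breaks, C8-N3 breaks, and C8-C1 rises to a double bond.

B: So C7, C1, C8 and N3 are the reacting atoms. Which ring do they make?

A: At the transition state the reacting atoms form a ring of four atoms.

B: What would one expect from the drawing alone?

A: A forecaster worked from the structures only. The forecaster reasoned that a methyl group has no lone pair and no pi system to bridge two centres, so its shift through such a ring should be costly. The forecaster argued that the lone pairs of the two amino groups could push electron density onto C8 as the bond to N3 lengthens. It therefore expected C8-N3 to loosen ahead of the making of C7-N3. The methyl transfer and the new double bond were expected to come in a second phase, so the path would run through its single transition state in two stages.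

B: And the position of that transition state?

A: The forecaster thought the amino push would cheapen the opening phase while the methyl transfer would stay unfavourable, so it expected a central transition state. The same push should, in the forecaster's view, keep the barrier away from the extreme.

B: Then let us walk the path. Conventions, please.

A: For the energies, the level is B3LYP-D3(BJ)/def2-SVP in the gas phase and the energies are given in electronic energy, unless something else is named; a barrier is counted from the minimum at the reactant end of the path. For the bonding, the bond orders are of Wiberg's kind, in the IAO basis and the charges are IAO charges.

B: Where do the three bonds of the ring stand at the reactant end of the stretch?

A: There, 1% into the stretch of the path in which the bonds change, the electronic energy at B3LYP-D3(BJ)/def2-SVP in the gas phase stands at 24.6 kcal/mol above the minimum at the reactant end of the path; C7-N3 is 2.35 Å long (bond order 0.04), C1-C7 is 1.68 Å long (0.98), C8-N3 is 1.64 Å long (0.79).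

B: Next I would look at the top. How high is it?

A: The path passes over a 67.0 kcal/mol barrier in electronic energy above the minimum at the reactant end of the path at B3LYP-D3(BJ)/def2-SVP in the gas phase. A single-point energy on the same geometry yields a 76.4 kcal/mol barrier in electronic energy above the minimum at the reactant end of the path at ωB97M-V/def2-TZVP//B3LYP-D3(BJ)/def2-SVP in the gas phase.

B: What does that say about the estimate made from the drawing?

A: On the height, the blind forecast of 48.0 kcal/mol for the barrier in electronic energy above the minimum at the reactant end of the path at B3LYP-D3(BJ)/def2-SVP in the gas phase came out 19.0 kcal/mol too low.

B: Where along the stretch does the top lie?

A: In the calculation, the transition state comes at 46% of the stretch of the path in which the bonds change. The blind forecast that the transition state would be central holds: judged by how far the bond changes have come, the transition state is central.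

B: Now the sequence of the bond changes. Give me each bond's midpoint.

A: For the methyl carbon's old bond, C1-C7 reaches half of its change at 41% of the stretch of the path in which the bonds change. For the nitroso nitrogen's old bond, C8-N3 reaches half of its change at 45% of that stretch. For the new bond, C7-N3 reaches half of its change at 49% of that stretch.

B: And the question of the two bonds at N3?

A: The blind forecast that C8-N3 would change before C7-N3 along the path stays open: the calculation does not settle it.

B: What about the shape of the path as a whole?

A: As to its phases, the forecast that the path would run in two stages does not hold: the path runs in one stage.

B: Finish at the product end. Look at the methyl carbon on N3 and at the two fragments.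

A: At that end, 99% into the stretch of the path in which the bonds change, the electronic energy at B3LYP-D3(BJ)/def2-SVP in the gas phase stands at 30.9 kcal/mol above the minimum at the reactant end of the path; C7-N3 is 1.58 Å long (bond order 0.94), C1-C7 is 2.65 Å long (0.01), C8-N3 is 2.34 Å long (0.08).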